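How high is the barrier of this step, and how far does that number depend on the level of theory?

Let us begin with the drawing: `CC[C:9]([CH:7]=[CH2:2])=[CH2:8].C[C:4](C)=[CH:3][N+](=O)[O-]>>CC[C:9]1=[CH:7][CH2:2][C@H:3]([N+](=O)[O-])[C:4](C)(C)[CH2:8]1`. In the molecule on the left, the chain runs C8, C9, C7, C2. C9 carries the ethyl group, while C8 and C2 are plain methylene ends. In the molecule on the right, C3 carries the nitro group and one hydrogen, and C4 carries two methyl groups. Two bonds form, C2-C3 and C8-C4. C7-C9 rises to a double bond, while C2-C7, C9-C8 and C3-C4 each drop to a single bond. The product has a ring of six carbons, with the nitro group on C3, both methyl groups on C4 and the ethyl group on C9.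

As drawn, from left to right, this step is a Diels-Alder reaction.

At the saddle point the reacting atoms form a ring of six atoms, and the shape is exo, with nitro as the reference group. So what is open? How high does the saddle point lie, what does the whole step release, and what do other levels say about these same structures?

The level is B3LYP-D3(BJ)/def2-SVP in the gas phase, the energies are given in electronic energy and a barrier is counted from the separated molecules, unless something else is named. The saddle point and the minima on both sides were optimised at that level, and each further level below is a single point on those geometries.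

The calculation gives the step a 13.3 kcal/mol barrier above the separated molecules, in electronic energy at B3LYP-D3(BJ)/def2-SVP in the gas phase. For the two sides, we have a reaction energy of -47.2 kcal/mol between the separate, relaxed molecules of the two sides, in electronic energy at B3LYP-D3(BJ)/def2-SVP in the gas phase.

Now we keep the structures and turn to the other levels. The step has a 24.3 kcal/mol barrier above the separated molecules, in electronic energy at B3LYP/6-31G(d)//B3LYP-D3(BJ)/def2-SVP in the gas phase. Its two sides show a reaction energy of -36.4 kcal/mol between the separate, relaxed molecules of the two sides, in electronic energy at B3LYP/6-31G(d)//B3LYP-D3(BJ)/def2-SVP in the gas phase. Set against the geometry's own level, with B3LYP-D3(BJ)/def2-SVP as the reference, B3LYP/6-31G(d)//B3LYP-D3(BJ)/def2-SVP gives a barrier, counted from the separated molecules, that is 11.0 kcal/mol higher, in electronic energy in the gas phase.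

Next comes a pair that shares one functional and differs in basis set, opening with a 16.9 kcal/mol barrier above the separated molecules, in electronic energy at M06-2X/6-311+G(d,p)//B3LYP-D3(BJ)/def2-SVP in the gas phase, beside a reaction energy of -49.5 kcal/mol between the separate, relaxed molecules of the two sides, in electronic energy at M06-2X/6-311+G(d,p)//B3LYP-D3(BJ)/def2-SVP in the gas phase. With B3LYP-D3(BJ)/def2-SVP as the reference, M06-2X/6-311+G(d,p)//B3LYP-D3(BJ)/def2-SVP gives a barrier, counted from the separated molecules, that is 3.6 kcal/mol higher, in electronic energy in the gas phase. The other basis set brings a 19.4 kcal/mol barrier above the separated molecules, in electronic energy at M06-2X/def2-TZVP//B3LYP-D3(BJ)/def2-SVP in the gas phase, beside a reaction energy of -46.4 kcal/mol between the separate, relaxed molecules of the two sides, in electronic energy at M06-2X/def2-TZVP//B3LYP-D3(BJ)/def2-SVP in the gas phase. With B3LYP-D3(BJ)/def2-SVP as the reference, M06-2X/def2-TZVP//B3LYP-D3(BJ)/def2-SVP gives a barrier, counted from the separated molecules, that is 6.1 kcal/mol higher, in electronic energy in the gas phase.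

Another functional follows, and the step has a 15.0 kcal/mol barrier above the separated molecules, in electronic energy at PBE0-D3(BJ)/def2-TZVP//B3LYP-D3(BJ)/def2-SVP in the gas phase, beside a reaction energy of -50.0 kcal/mol between the separate, relaxed molecules of the two sides, in electronic energy at PBE0-D3(BJ)/def2-TZVP//B3LYP-D3(BJ)/def2-SVP in the gas phase. With B3LYP-D3(BJ)/def2-SVP as the reference, PBE0-D3(BJ)/def2-TZVP//B3LYP-D3(BJ)/def2-SVP gives a barrier, counted from the separated molecules, that is 1.7 kcal/mol higher, in electronic energy in the gas phase.

Last, the same structures yield a 21.2 kcal/mol barrier above the separated molecules, in electronic energy at ωB97X-D/def2-TZVP//B3LYP-D3(BJ)/def2-SVP in the gas phase, beside a reaction energy of -47.7 kcal/mol between the separate, relaxed molecules of the two sides, in electronic energy at ωB97X-D/def2-TZVP//B3LYP-D3(BJ)/def2-SVP in the gas phase. With B3LYP-D3(BJ)/def2-SVP as the reference, ωB97X-D/def2-TZVP//B3LYP-D3(BJ)/def2-SVP gives a barrier, counted from the separated molecules, that is 7.9 kcal/mol higher, in electronic energy in the gas phase.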